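At the reactant end two small molecules lie side by side, every bond still as drawn: `O=[CH:6][OH:2]` and `N[CH:4]=[O:9]`. The acid carries two hydrogens that matter. H6 is bonded to the carbon C6, and H2 is bonded to the hydroxyl oxygen O2. The amide offers a carbonyl group, carbon C4 double-bonded to oxygen O9, with the amino group on C4 as a bystander.

The products are `O=[C:6]=[O:2]` and `N[CH2:4][OH:9]`. Reading one side against the other gives the list of changes. C4-H6 forms and O9-H2 forms, so both hydrogens end up on the former carbonyl group. H6-C6 breaks and O2-H2 breaks, so the acid gives up both hydrogens. C6-O2 rises to a double bond, and C4-O9 drops to a single bond. Counting round the atoms involved, C6, H6, C4, O9, H2 and O2 close a ring of six atoms at the transition state. It is a transfer hydrogenation of a carbonyl group, with the acid as the source of hydrogen.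

That leaves several things open. How high is the barrier? Where on the path does the transition state lie? Do the two hydrogens cross in one event or in separate ones? And at the top, which of the four bonds to hydrogen have come further?

Two conventions are needed for what comes next. For the energies, barriers are counted from the complex of the two partners; unless something else is named they are given in electronic energy, in the gas phase, at B3LYP-D3(BJ)/def2-SVP. For the bonds, by bond order is meant the Wiberg bond order in the IAO basis.

The place to look at the start of the stretch is the two gaps that the hydrogens have to cross, from H6 to C4 and from H2 to O9, set against the two bonds that still hold them to the acid. The calculation gives that 1% into the stretch of the path in which the bonds change, the electronic energy at B3LYP-D3(BJ)/def2-SVP in the gas phase stands at 16.4 kcal/mol above the complex of the two partners; C4-H6 is 1.82 Å long (bond order 0.06), O9-H2 is 1.52 Å long (0.16), H6-C6 is 1.12 Å long (0.85), O2-H2 is 1.00 Å long (0.69).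

Next comes the top of the path. As for its place, the transition state comes at 38% of the stretch of the path in which the bonds change, and judged by how far the bond changes have come, the transition state is central. The climb to it comes out in the calculation as a 35.8 kcal/mol barrier in electronic energy above the complex of the two partners at B3LYP-D3(BJ)/def2-SVP in the gas phase. A second energy on the same geometries gives a 42.1 kcal/mol barrier in electronic energy above the complex of the two partners at ωB97M-V/def2-TZVP//B3LYP-D3(BJ)/def2-SVP in the gas phase.

What of the two hydrogens at that top? On the side of the oxygen-bound hydrogen, O9-H2 is further along than C4-H6 at the transition state, and O2-H2 is further along than H6-C6 at the transition state. The midpoints of the bond changes can be placed as well: O9-H2 is half changed at 28% of the stretch of the path in which the bonds change, while C4-H6 is half changed at 43% of that stretch. On the question of one event or several, along the path the bonds change in one stage.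

What remains is the far end of the stretch. There the things to check are the two new bonds on the former carbonyl group, and the distances from H6 and H2 back to the atoms C6 and O2 that they left. According to the calculation, 99% into the stretch of the path in which the bonds change, the electronic energy at B3LYP-D3(BJ)/def2-SVP in the gas phase stands at 15.2 kcal/mol above the complex of the two partners; C4-H6 is 1.11 Å long (bond order 0.91), O9-H2 is 0.96 Å long (0.81), H6-C6 is 1.99 Å long (0.03), O2-H2 is 1.81 Å long (0.06).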